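`CC(C)C[C:3]#[N+:8][CH-:7][CH:1]=[C:5](C)[CH3:10]`

The reactant end of the path holds a molecule with two formal charges, a positive one on N8 and a negative one on C7. The reaction as drawn is `CC(C)C[C:3]#[N+:8][CH-:7][CH:1]=[C:5](C)[CH3:10]>>CC(C)C/[CH:3]=[N:8]/[CH:7]=[CH:1]\[C:5](C)=[CH2:10]`. The step drawn here, read from left to right, is a [1,6] shift of hydrogen from a methyl group, cis to the dipole on the far carbon of the vinyl group, to the nitrile carbon of a C-vinyl nitrile ylide, giving a 2-azatriene.

Take the left side atom by atom. C3 carries the branched alkyl chain and is triply bonded to N8. N8 is joined to C7, which bears one hydrogen and is joined to C1. C1 is double-bonded to C5, and C5 carries two methyl groups. One of these is C10, and H10 is one of its three hydrogens. The two ends of the shift are C10 and C3, and the atoms between them are C5, C1, C7 and N8.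

The right side has no formal charges. There C3 is double-bonded to N8 and bears the former H10 as its one hydrogen, C5 keeps its other methyl group, and C10 is a methylene end with two hydrogens. H10-C3 forms and H10-C10 breaks. C1-C7 rises to a double bond, C5-C1 drops to a single bond, and C10-C5 rises to a double bond.

H10 is the atom to follow along the path. What follows is electronic energy at B3LYP-D3(BJ)/def2-SVP in the gas phase, with each barrier counted from the minimum at the reactant end of the path, wherever nothing else is named. By bond order is meant the Wiberg bond order in the IAO basis. What are the distances from H10 to C3 and to C10 near the start of the stretch in which the bonds change, and what energy does that point have?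

In the calculation, the point at 4% of the stretch of the path in which the bonds change has an electronic energy at B3LYP-D3(BJ)/def2-SVP in the gas phase of 4.3 kcal/mol above the minimum at the reactant end of the path, with 2.06 Å for H10-C3 (bond order 0.05), 1.11 Å for H10-C10 (0.89).

The bonds to read again are H10-C3 and H10-C10. How do they stand close to the middle of that stretch?

Along the computed path, the point at 51% of that stretch has an energy of 9.7 kcal/mol, with 1.58 Å for H10-C3 (bond order 0.23), 1.18 Å for H10-C10 (0.71).

The path runs in one stage. Where along the stretch does the transition state lie?

The transition state lies at 60% of the stretch of the path in which the bonds change. How far have the bond changes come at the transition state?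

Judged by how far the bond changes have come at the transition state, 44% on average (under 40% early, over 60% late), the transition state is central; the per cent of the stretch says where it lies on the way, which is another measure. How high does the transition state stand above the reactant?

The calculation gives an 11.0 kcal/mol barrier at B3LYP-D3(BJ)/def2-SVP in the gas phase, in electronic energy, above the minimum at the reactant end of the path. Beside it stands a 13.7 kcal/mol barrier at ωB97M-V/def2-TZVP//B3LYP-D3(BJ)/def2-SVP in the gas phase, in electronic energy, above the minimum at the reactant end of the path.

The path goes on beyond the point at 51% of the stretch of the path in which the bonds change: the energy there is still 26.5 kcal/mol above the minimum at the product end of the path. The step has a reaction energy of -16.8 kcal/mol at B3LYP-D3(BJ)/def2-SVP in the gas phase, in electronic energy, between the minima at the two ends of the path.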